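`C[C:4](=[O:8])[CH-:1][N+:5]#[C:6]C1OCCO1>>C[c:4]1[o:8][c:6](C2OCCO2)[n:5][cH:1]1`

`C[C:4](=[O:8])[CH-:1][N+:5]#[C:6]c1ccccn1>>C[c:4]1[o:8][c:6](-c2ccccn2)[n:5][cH:1]1`

Each of the two reactions drawn here, read from left to right, is a ring closure of a C-acyl nitrile ylide to an oxazole.

What stays the same in the 1,3-dioxolan-2-yl member and the 2-pyridyl member: the whole reacting chain. A methyl group sits on the carbonyl carbon C4, which carries O8 and is bonded to C1. C1 bears one hydrogen and the formal negative charge; it is bonded to N5, which bears the formal positive charge and is triply bonded to C6. So each reactant is a nitrile ylide with an acetyl group on C1. The new bond is C6-O8, and it closes a five-membered ring of C1, C4, O8, C6 and N5. No bond breaks as drawn. In the same step C4-O8 drops to a single bond and C1-C4 rises to a double bond, while C6-N5, drawn triple in the reactant, is drawn double in the product. The one change is the group on C6. In the 1,3-dioxolan-2-yl member it is a saturated five-membered ring with two oxygens, bonded to C6 through the carbon between them; in the 2-pyridyl member it is a pyridine ring, bonded to C6 through the carbon next to its nitrogen. C6 is an atom of the new bond, so the group sits directly on a reacting atom. Each product is an oxazole, with the methyl group on C4, hydrogen on C1 and the varied group on C6.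

A barrier means, for both members, the height above the reactant at its lowest located minimum; each structure is optimised at B3LYP-D3(BJ)/def2-SVP, and the harmonic frequencies are computed on it at the same level; the numbers compared are barriers at B3LYP-D3(BJ)/def2-SVP in the gas phase; which barrier is the lower is said only for gaps over 1.0 kcal/mol; a free energy here means 298.15 K and an ideal gas at 1 atm for every molecule.

For the 1,3-dioxolan-2-yl member the barrier in electronic energy is 2.4 kcal/mol, for the 2-pyridyl member it is 1.1 kcal/mol; the 2-pyridyl member's is the lower by 1.3 kcal/mol.

In free energy one finds a barrier of 4.2 kcal/mol for the 1,3-dioxolan-2-yl member and of 2.7 kcal/mol for the 2-pyridyl member; the gap is 1.5 kcal/mol, and the lower barrier is the 2-pyridyl member's.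

With the change of the kind of energy the 1,3-dioxolan-2-yl member's barrier moves by +1.8 kcal/mol and the 2-pyridyl member's by +1.6 kcal/mol; the gap, the 2-pyridyl member's barrier less the 1,3-dioxolan-2-yl member's, goes from -1.3 kcal/mol to -1.5 kcal/mol: a move of 0.2 kcal/mol.

Among 39 counted pairs that 40 reactions of the class form, the same change of the kind of energy moves a barrier by 0.8 kcal/mol in the median and a pair's gap by 0.4 kcal/mol, sizes without sign; eight of ten gaps move by 0.9 kcal/mol or less; 22 of the pairs have a gap that is called in electronic energy: in free energy the order is kept in 16 of these, turned round in none and too close to call in 6; this pair is among those counted.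

Turning to a further pair of the class, the gap in electronic energy carries over to free energy as it is, within 0.9 kcal/mol in eight cases of ten; the barriers themselves move at least twice as far: 0.8 kcal/mol in the median against 0.4 kcal/mol; these numbers leave aside how near the harmonic treatment comes to the truth.

With 0.2 kcal/mol, the move of this pair's gap lies within the allowance of 0.9 kcal/mol; the pair's order holds: the 2-pyridyl member has the lower barrier in electronic energy and in free energy.

How often such an estimate holds was counted on some computed cases of the class; for further cases it may hold less often.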